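Draw the two molecules and look at what sits on the reacting atoms. In `COc1cccc(/[CH:8]=[S+:6]/[O-:5])c1`, C8 carries a benzene ring with a methoxy group and one hydrogen, and it is double-bonded to S6, which carries O5. S6 is drawn with a plus charge and O5 with a minus charge. The other partner, `C[C:3]#[C:2]Br`, is a short alkyne: C3 bears a methyl group, C2 bears a bromine, and a triple bond joins the two. The chain C8, S6, O5 has two ends, and the alkyne has two carbons to offer. For anyone planning this ring, the question is which carbon ends up bearing the bromine.

The first way of joining them is `COc1cccc(/[CH:8]=[S+:6]/[O-:5])c1.C[C:3]#[C:2]Br>>COc1cccc([C@@H:8]2[S:6][O:5][C:3](C)=[C:2]2Br)c1`. Here C8-C2 forms and O5-C3 forms. The product, `COc1cccc([C@@H:8]2[S:6][O:5][C:3](C)=[C:2]2Br)c1`, has the bromine on the ring carbon next to C8 and the methyl on the ring carbon bound to O5; this is the bromo-bearing carbon at carbon path. The second way is `COc1cccc(/[CH:8]=[S+:6]/[O-:5])c1.C[C:3]#[C:2]Br>>COc1cccc([C@H:8]2[S:6][O:5][C:2](Br)=[C:3]2C)c1`. Here C8-C3 forms and O5-C2 forms. Its product, `COc1cccc([C@H:8]2[S:6][O:5][C:2](Br)=[C:3]2C)c1`, swaps the two groups: the methyl is on the ring carbon next to C8 and the bromine on the ring carbon bound to O5, and this is the bromo-bearing carbon at oxygen path. Each product as drawn holds a five-membered ring with sulfur and oxygen side by side. In both products C8-S6 is a single bond and the two former alkyne carbons are joined by a double bond.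

Which way round should the two molecules join? The forecaster reasoned that C8 would be the nucleophilic end of the first molecule, which is probably a mistake, as that end is more likely the oxygen, O5. The forecaster reasoned that the bromine would polarise the triple bond and leave C2 as the most electrophilic alkyne carbon. It reasoned that the methyl on C3 should help that carbon hold the positive character building while the oxygen-carbon bond was still long. On the forecaster's premises, both effects should steer C8 onto C2 and O5 onto C3. The bromine would then stand beside the aryl-bearing C8, and the forecaster judged that this would add to that barrier without overturning the electronic preference. The forecaster expected that the bromo-bearing carbon at carbon path would have the lower barrier, and it guessed the size of the gap as well.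

Unless something else is named, an energy here is an electronic energy at ωB97M-V/def2-TZVP on geometries from B3LYP-D3(BJ)/def2-SVP in the gas phase, and a barrier is counted from the separated molecules. The blind forecast that the bromo-bearing carbon at carbon path would have the lower barrier holds: the barrier in electronic energy above the separated molecules at ωB97M-V/def2-TZVP//B3LYP-D3(BJ)/def2-SVP in the gas phase on the bromo-bearing carbon at carbon path, 17.9 kcal/mol, is lower than that on the bromo-bearing carbon at oxygen path, 20.8 kcal/mol. On the size of the difference, the blind forecast of 2.0 kcal/mol for the gap by which the bromo-bearing carbon at carbon path would lie below the other, both barriers taken in electronic energy above the separated molecules at ωB97M-V/def2-TZVP//B3LYP-D3(BJ)/def2-SVP in the gas phase, came out 0.9 kcal/mol too small, which counts as a hit. In the calculation, the barrier in electronic energy above the separated molecules at ωB97M-V/def2-TZVP//B3LYP-D3(BJ)/def2-SVP in the gas phase of the bromo-bearing carbon at carbon path lies 2.9 kcal/mol below that of the bromo-bearing carbon at oxygen path, and the bromo-bearing carbon at carbon path is favoured over the bromo-bearing carbon at oxygen path, of the paths computed. Turning to the finished rings, the reaction energy in electronic energy between the separate, relaxed molecules of the two sides at ωB97M-V/def2-TZVP//B3LYP-D3(BJ)/def2-SVP in the gas phase on the bromo-bearing carbon at oxygen path, -55.4 kcal/mol, is higher than that on the bromo-bearing carbon at carbon path, -58.1 kcal/mol.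

Now for the top of each path, where the two new bonds are on their way. Bond orders are Wiberg bond orders in the IAO basis, at B3LYP-D3(BJ)/def2-SVP. Start with the bromo-bearing carbon at carbon path. The two bonds to watch there are C8-C2 and O5-C3. C8-C2 has covered 30% of the way to its product bond order at the transition state of the bromo-bearing carbon at carbon path, and O5-C3 has covered 24% of the way to its product bond order. The two forming bonds have made 27% of their change in bond order on average. The same transition state shows a synchronicity of 0.90 at the transition state of the bromo-bearing carbon at carbon path.

On the bromo-bearing carbon at oxygen path the two bonds to watch are C8-C3 and O5-C2. C8-C3 has covered 29% of the way to its product bond order at the transition state of the bromo-bearing carbon at oxygen path, and O5-C2 has covered 27% of the way to its product bond order. At the transition state of the bromo-bearing carbon at oxygen path, C8-C3 and O5-C2 are about equally far along. That transition state shows a synchronicity of 0.95 at the transition state of the bromo-bearing carbon at oxygen path.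

Setting the two transition states side by side, the mean share of their change in bond order that the two forming bonds have made at the transition state of the bromo-bearing carbon at oxygen path, 28%, and that at the transition state of the bromo-bearing carbon at carbon path, 27%, are about the same. Along the reaction coordinate, the transition state is early in both paths. For a second look at the same two transition states, the barrier in electronic energy above the separated molecules at B3LYP-D3(BJ)/def2-SVP in the gas phase on the bromo-bearing carbon at oxygen path, 11.4 kcal/mol, is higher than that on the bromo-bearing carbon at carbon path, 8.4 kcal/mol.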